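Which bonds have to be made and broken, and between which labelled atoms, in `C[N+:8](=[CH2:5])[N-:1]C(=O)C(F)(F)F.CS(=O)(=O)[C:4](C)=[CH2:7]>>CS(=O)(=O)[C@:4]1(C)[CH2:5][N:8](C)[N:1](C(=O)C(F)(F)F)[CH2:7]1`?

The step drawn here, read from left to right, is a 1,3-dipolar cycloaddition of an azomethine imine to an alkene.

Two bonds form: C5-C4 and N1-C7. Two bonds of the drawing are double on the left side and single on the right: C5-N8 drops to a single bond, and C4-C7 drops to a single bond. No pair of atoms comes apart.

What does the left side hold at these atoms? It holds two separate molecules. In the dipole, N8 carries the formal positive charge and a methyl group, and C5 is a methylene carbon with two hydrogens. N1 carries the formal negative charge and a trifluoroacetyl group, attached through its carbonyl carbon.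

What does the alkene bring? Its two ends differ. C4 bears a methyl group and a methylsulfonyl group, attached through sulfur, while C7 is a methylene end with two hydrogens.

Which end meets which? The methylene carbon C5 of the dipole joins the substituted alkene carbon C4, and the charged nitrogen N1 joins the methylene end C7.

What stands on the right side? It holds one molecule, built on a five-membered ring of three carbons and two adjacent nitrogens. Neither N1 nor N8 carries a formal charge there. C4 is a stereocentre, and the product is drawn as one configuration at that carbon.

Energies, geometries and harmonic frequencies alike come from B3LYP-D3(BJ)/def2-SVP, gas phase; throughout this class two molecules become one; both reaction energies are taken between the separate, relaxed molecules of the two sides, the reactant side's energy being taken off the product side's; each species counts as an ideal gas at 1 atm, 298.15 K.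

The electronic reaction energy of this step, -48.6 kcal/mol, becomes -28.1 kcal/mol in free energy: the correction amounts to +20.5 kcal/mol.

By itself the entropy term is +17.0 kcal/mol: of two molecules' translation and rotation only one molecule's is left in the product; zero-point energy and thermal enthalpy make up the other +3.5 kcal/mol of the correction.

Leaving the class aside and counting all 22,021 computed steps in which two molecules become one, none larger than 28 non-hydrogen atoms, the correction has a median of +18.1 kcal/mol, and four in five lie between +16.1 kcal/mol and +19.7 kcal/mol; for a similar step of a class not counted here: add 18.1 kcal/mol to its electronic reaction energy; margin 2.0 kcal/mol. The margin is too narrow for some kinds of joining, though, whose correction is only about 15 kcal/mol.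

For the 238 steps counted in this class alone the correction has a median of +18.7 kcal/mol and spans +17.7 kcal/mol to +19.7 kcal/mol in four cases of five; the step told here stands over that range.

The class's rule gives a further step's reaction energy in free energy as its electronic reaction energy plus 18.7 kcal/mol, give or take 1.0 kcal/mol, as far as that range reaches from the median; the two margins come from how far the corrections scatter; the error of the level itself is in neither.

Worked on this step, the rule by the count of molecules gives -30.5 kcal/mol; computed: -28.1 kcal/mol; 2.4 kcal/mol apart, outside the count's margin of 2.0 kcal/mol.

With the class known, -48.6 kcal/mol plus 18.7 kcal/mol comes to -29.9 kcal/mol, which leaves 1.8 kcal/mol to the computed -28.1 kcal/mol, outside the class's margin of 1.0 kcal/mol; the nearer estimate is the class's.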